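I start at the reactant end of the path, with two separate molecules and every bond as drawn. The reaction reads `O=[N+]([O-])c1ccc([N:6]=[N+:5]=[N-:9])cc1.CC(=O)[C:7](C)=[CH2:1]>>CC(=O)[C@@:7]1(C)[N:6](c2ccc([N+](=O)[O-])cc2)[N:5]=[N:9][CH2:1]1`. As drawn, from left to right, this step is a 1,3-dipolar cycloaddition of an azide to an alkene.

I look at the azide. Its chain of three nitrogens is N6, N5, N9. N6 is bonded to the benzene ring, and a nitro group stands across that ring from it. N5 is the middle atom and carries a formal plus charge. N9 is the terminal atom and carries a formal minus charge. Next, the alkene. C7 and C1 share the double bond. C7 bears a methyl group and an acetyl group. C1 is a methylene end.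

Now I match these atoms against the product as drawn. N6 is bonded to C7 there, and N9 is bonded to C1. So two bonds form: N6-C7 and N9-C1. The atoms C7, N6, N5, N9 and C1 make up a ring of five atoms in the product. C7-C1 drops to a single bond. N6-N5 drops to a single bond. N5 and N9 carry no formal charge in the product. The benzene ring stays on N6, and the methyl and acetyl groups stay on C7.

That is all the drawing gives me. Now the numbers need their ground. Unless the sentence names something else, read every energy as electronic energy at B3LYP-D3(BJ)/def2-SVP in the gas phase and every barrier as measured from the complex of the two partners. The charges are IAO charges and the bond orders are of Wiberg's kind, in the IAO basis.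

The calculation has the carbonyl group on C7 s-trans at the transition state: its oxygen lies on the side of its bond to C7 away from the double bond C7-C1.

Where does the transition state lie on the path? The transition state comes at 43% of the stretch of the path in which the bonds change. I stay at that point and read N6-C7 and N9-C1. Once 43% of the stretch of the path in which the bonds change lies behind, the electronic energy at B3LYP-D3(BJ)/def2-SVP in the gas phase has come to 17.6 kcal/mol above the complex of the two partners; N6-C7 measures 2.23 Å (bond order 0.26), N9-C1 measures 2.00 Å (0.45).

How high is the barrier? The calculation gives a barrier of 17.6 kcal/mol at B3LYP-D3(BJ)/def2-SVP in the gas phase, in electronic energy, above the complex of the two partners. Beside it stands a barrier of 22.9 kcal/mol at ωB97M-V/def2-TZVP//B3LYP-D3(BJ)/def2-SVP in the gas phase, in electronic energy, above the complex of the two partners.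

How far have the two forming bonds come at the transition state? The two forming bonds have made 36% of their change in bond order at the transition state, on average: by that measure (under 40% early, over 60% late) it is early; where it lies on the way, in per cent of the stretch, is another measure.

Along the path the bonds change in one stage. The bonds to look at now are N6-C7 and N9-C1. Once 99% of the stretch of the path in which the bonds change lies behind, the electronic energy at B3LYP-D3(BJ)/def2-SVP in the gas phase has come to 9.2 kcal/mol below the complex of the two partners; N6-C7 measures 1.62 Å (bond order 0.85), N9-C1 measures 1.49 Å (0.98).

The point at 99% of that stretch is not the path's end: its energy stands 9.6 kcal/mol above the minimum at the product end of the path. The step carries a -18.8 kcal/mol reaction energy at B3LYP-D3(BJ)/def2-SVP in the gas phase, in electronic energy, between the minima at the two ends of the path.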